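The first thought on seeing the structures would go to the two-nitrogen bridge that spans the reactant. Drawn with its labels, the step is `CCOC(=O)[C@H]1[C@H](C)[C@:3]2(C)[N:8]=[N:1][C@H:7]1[N:4]=[N:2]2>>CCOC(=O)[C@H]1[C@H](C)[C:3](C)=[N:8][N:1]=[CH:7]1.[N:4]#[N:2]`. As drawn, from left to right, this step is a retro-Diels-Alder loss of dinitrogen from the bridged adduct of an azine and an alkene or allene. The reactant is a bicycle with three bridges between the bridgeheads C3 and C7. One bridge holds N8 and N1, joined by a double bond. A second holds N2 and N4, also joined by a double bond. The third holds two saturated carbons: the one bonded to C3 bears a methyl group, and the one bonded to C7 bears the ester group. C3 also carries a methyl group of its own, and C7 carries a hydrogen. The right-hand side shows a six-membered ring and a free dinitrogen molecule. Two bonds break, C3-N2 and N4-C7. In the same step, C3-N8 rises to a double bond, C7-N1 rises to a double bond, N1-N8 drops to a single bond and N2-N4 rises to a triple bond.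

The forecaster reasoned that the great stability of the dinitrogen triple bond would drive this step. It assumed that opening the bicyclic framework would add to that drive. The forecaster thought that conjugation between the two new carbon-nitrogen double bonds would add to it as well. It expected a strongly exothermic reaction. From that the forecaster inferred an early transition state. The saddle point should still look much like the reactant, with both breaking bonds only moderately stretched. The forecaster argued that the methyl group on C3 would stabilise any partial charge or radical character there. It expected C3-N2 to be the longer of the two breaking bonds at the transition state. The forecaster judged that N4-C7 would be the shorter one, with only hydrogen on C7. The forecaster inferred the barrier from the same early picture, and it expected the ester to lower that barrier slightly through polarization of the ring.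

The path begins with C3-N2 measuring 1.48 Å at the reactant end of the path and N4-C7 measuring 1.48 Å. How long are these two bonds at the saddle point? On the side of the methyl-bearing bridgehead, the optimised structure has C3-N2 measuring 1.82 Å at the transition state. The forecast of 2.05 Å for C3-N2 is 0.23 Å longer than the calculated value. On the opposite bridgehead, the calculation places N4-C7 measuring 1.81 Å. The forecast of 1.97 Å for N4-C7 is 0.16 Å longer than the calculated value.

The bond orders are of Wiberg's kind, in the IAO basis and the charges are IAO charges, at B3LYP-D3(BJ)/def2-SVP. How far has each breaking bond come at this point? The saddle point carries C3-N2 with a bond order of 0.55 at the transition state and N4-C7 with a bond order of 0.57. C3-N2 stands at 42% of its change in bond order, and N4-C7 stands at 41% of its change in bond order. The two breaking bonds have made 42% of their change in bond order on average. The blind forecast that the transition state would be early does not hold: the saddle point is central. C3-N2 and N4-C7 are about equally far along at the transition state, with a synchronicity of 0.99 at the transition state. The path has a single stage, and along the path C3-N2 and N4-C7 change together.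

What has happened meanwhile in the rest of the ring? The computed structure shows C3-N8 with a bond order of 1.25 at the transition state, C7-N1 with a bond order of 1.28 and N1-N8 with a bond order of 1.54. In the departing bridge stands N2-N4 with a bond order of 2.34.

The energies remain. For these, unless the sentence names something else, read every energy as electronic energy with zero-point energy at ωB97M-V/def2-TZVP on geometries from B3LYP-D3(BJ)/def2-SVP in the gas phase and every barrier as measured from the reactant at its lowest located minimum. The whole step comes out with a reaction energy of -39.9 kcal/mol at ωB97M-V/def2-TZVP//B3LYP-D3(BJ)/def2-SVP in the gas phase, in electronic energy with zero-point energy, between the separate, relaxed molecules of the two sides. The climb to the saddle point is computed as a 10.5 kcal/mol barrier at ωB97M-V/def2-TZVP//B3LYP-D3(BJ)/def2-SVP in the gas phase, in electronic energy with zero-point energy, above the reactant at its lowest located minimum. The blind forecast of 17.0 kcal/mol for the barrier in electronic energy with zero-point energy above the reactant at its lowest located minimum at ωB97M-V/def2-TZVP//B3LYP-D3(BJ)/def2-SVP in the gas phase lies 6.5 kcal/mol over the calculated value.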